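The nitrile oxide `N#Cc1cccc([C:4]#[N+:6][O-:5])c1` carries a cyanophenyl ring on C4, and the cyano group on that ring stands meta to C4. C4 is joined to N6, and N6 to O5; N6 bears the formal positive charge and O5 the formal negative charge. The partner is the alkyne `CO[C:8]#[CH:3]`. Its C8 bears a methoxy group through the ether oxygen, while its C3 bears one hydrogen. The two reacting ends of the nitrile oxide are therefore C4 and O5, and the two reacting ends of the alkyne are C3 and C8. These four atoms can be paired in two ways, and each pairing makes two new bonds.

On the substituted carbon at oxygen path, `N#Cc1cccc([C:4]#[N+:6][O-:5])c1.CO[C:8]#[CH:3]>>CO[c:8]1[o:5][n:6][c:4](-c2cccc(C#N)c2)[cH:3]1`, C4-C3 forms and O5-C8 forms. The methoxy-bearing carbon is then bonded to the ring oxygen in `COc1cc(-c2cccc(C#N)c2)no1`. On the substituted carbon at carbon path, `N#Cc1cccc([C:4]#[N+:6][O-:5])c1.CO[C:8]#[CH:3]>>CO[c:8]1[c:4](-c2cccc(C#N)c2)[n:6][o:5][cH:3]1`, C4-C8 forms and O5-C3 forms. The methoxy-bearing carbon is then bonded to the aryl-bearing carbon in `CO[c:8]1[cH:3][o:5][n:6][c:4]1-c1cccc(C#N)c1`. Each product is a five-membered ring that contains N6 bonded to O5, and the same five atoms make up the ring in both. C4-N6 and C3-C8, drawn as triple bonds in the reactants, both lie in that ring. At each transition state the reacting atoms form a ring of five atoms.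

The forecaster reasoned that the methoxy group would push electron density onto C3. It reasoned that C3 would then be the nucleophilic end of the alkyne and that C8 would be the electron-poor end. The forecaster thought that the cyano group would make the nitrile oxide a good electron acceptor. The forecaster argued that C4 would accept density best and that O5 would be the nucleophilic end. It reasoned that matching these polarities would pair C3 with C4 and O5 with C8. The forecaster argued that this pairing would also keep the aryl-bearing C4 apart from the methoxy-bearing C8. The forecaster expected that the substituted carbon at oxygen path would have the lower barrier. The forecaster judged that the strong polarization of this alkyne would open a clear gap between the two barriers.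

Barriers are counted from the separated molecules; unless something else is named they are given in electronic energy, in the gas phase, at ωB97M-V/def2-TZVP//B3LYP-D3(BJ)/def2-SVP. Turning to the pair of barriers: the blind forecast that the substituted carbon at oxygen path would have the lower barrier holds: the barrier in electronic energy above the separated molecules at ωB97M-V/def2-TZVP//B3LYP-D3(BJ)/def2-SVP in the gas phase on the substituted carbon at oxygen path, 13.1 kcal/mol, is lower than that on the substituted carbon at carbon path, 15.1 kcal/mol. The blind forecast of 4.0 kcal/mol for the gap by which the substituted carbon at oxygen path would lie below the other, both barriers taken in electronic energy above the separated molecules at ωB97M-V/def2-TZVP//B3LYP-D3(BJ)/def2-SVP in the gas phase, came out 2.0 kcal/mol too large, which counts as a hit.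

The substituted carbon at oxygen path is favoured over the substituted carbon at carbon path, of the paths computed. In the calculation, the barrier in electronic energy above the separated molecules at ωB97M-V/def2-TZVP//B3LYP-D3(BJ)/def2-SVP in the gas phase of the substituted carbon at oxygen path lies 2.0 kcal/mol below that of the substituted carbon at carbon path. Both paths end in the same kind of ring with its substituents on different atoms, and their reaction energies stand side by side: the reaction energy in electronic energy between the separate, relaxed molecules of the two sides at ωB97M-V/def2-TZVP//B3LYP-D3(BJ)/def2-SVP in the gas phase on the substituted carbon at carbon path, -89.3 kcal/mol, is higher than that on the substituted carbon at oxygen path, -96.6 kcal/mol. The method that gave the geometries supplies a second pair of barriers: the barrier in electronic energy above the separated molecules at B3LYP-D3(BJ)/def2-SVP in the gas phase on the substituted carbon at carbon path, 10.2 kcal/mol, is higher than that on the substituted carbon at oxygen path, 7.5 kcal/mol.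

The transition states themselves remain to be compared. By bond order is meant the Wiberg bond order in the IAO basis, by charge the IAO charge, at B3LYP-D3(BJ)/def2-SVP. On position along the path, the transition state is early in both paths. The two paths are about the same in the mean share of their change in bond order that the two forming bonds have made and the charge on C4, all at the transition state. Next comes the synchronicity: the synchronicity at the transition state of the substituted carbon at carbon path, 0.91, is larger than that at the transition state of the substituted carbon at oxygen path, 0.62. The alkyne carbons appear as C3 with a charge of -0.33 e at the transition state of the substituted carbon at oxygen path and C8 with a charge of 0.20 e. Their counterparts are C3 with a charge of -0.28 e at the transition state of the substituted carbon at carbon path and C8 with a charge of 0.11 e. The oxygen of the nitrile oxide comes next: the charge on O5 at the transition state of the substituted carbon at carbon path, -0.27 e, is more positive than that at the transition state of the substituted carbon at oxygen path, -0.36 e.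

Does the charge on O5 at the transition state go along with the barrier here?

In this pair the lower barrier in electronic energy above the separated molecules at ωB97M-V/def2-TZVP//B3LYP-D3(BJ)/def2-SVP in the gas phase goes with the more negative charge on O5 at the transition state.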